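`C[CH:1]([CH3:9])[S@@:4](C)=[N:8]C(=O)c1cc(F)cc(F)c1`

The bonds to be made and broken are H9-N8, which forms, and H9-C9 and C1-S4, which break, in the reaction `C[CH:1]([CH3:9])[S@@:4](C)=[N:8]C(=O)c1cc(F)cc(F)c1>>C[CH:1]=[CH2:9].C[S:4][NH:8]C(=O)c1cc(F)cc(F)c1`. As drawn, from left to right, this step is a syn elimination of a sulfilimine over five centres, the nitrogen taking the beta hydrogen, giving an alkene and a sulfenamide. The reactant is a sulfilimine whose sulfur, S4, is drawn with a defined configuration and carries three groups: a methyl group, an isopropyl group attached through C1, and N8, to which it is joined by a double bond. The other substituent on N8 is a benzoyl group, with its carbonyl carbon bonded directly to N8 and two fluorine atoms on its benzene ring, each meta to the ring carbon that bears the carbonyl group. N8 carries no hydrogen in the reactant. C1 bears one hydrogen, an unlabelled methyl group and C9, the second methyl carbon of the isopropyl group. H9 is one of the three hydrogens on C9. The five reacting centres form the chain H9, C9, C1, S4, N8, and H9 changes its partner from C9 to N8. As C1-S4 breaks, the single reactant molecule becomes two product molecules. C9-C1 rises to a double bond in propene, where C1 keeps its hydrogen and methyl group and C9 bears two hydrogens. In the sulfenamide, S4 and N8 are joined by a single bond, S4 bears its methyl group, and N8 bears the former H9 and the benzoyl group. In the steps of this class one molecule passes through the saddle point; either barrier is a height above the reactant at its lowest located minimum; energies, harmonic frequencies and geometries are from B3LYP-D3(BJ)/def2-SVP, the gas ideal, 1 atm, 298.15 K. Zero-point energy, thermal enthalpy and entropy all change on the way up; the first two changes, and minus the temperature times the third, make the electronic barrier a free energy of activation. A correction of -3.8 kcal/mol leads from this step's barrier of 23.5 kcal/mol in electronic energy to 19.7 kcal/mol in free energy. Counted over 95 of the class's steps, the correction has a median of -3.6 kcal/mol; the middle four fifths reach from -4.2 kcal/mol to -3.1 kcal/mol; the step told here lies inside that range. The electronic barrier of a further step, lowered by 3.6 kcal/mol, estimates the barrier in free energy; the margin, 0.6 kcal/mol, was enough for at least four in five counted steps. On this step the rule predicts 19.9 kcal/mol, the calculation finds 19.7 kcal/mol, 0.2 kcal/mol away, inside the margin. B3LYP-D3(BJ)/def2-SVP puts this step's electronic barrier too low: on the same geometries ωB97M-V/def2-TZVP gives 34.7 kcal/mol.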